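What could the forecaster see, and what could it not? It could see the drawn structures and the list of bonds that change. It could see no energy, no length and no bond order from any calculation.

What does the drawing show? The step is `CC(C)O[CH2:6][C:1](=O)[N:5]=[N+:7]=[N-:2]>>CC(C)O[CH2:6][N:5]=[C:1]=O.[N:7]#[N:2]`.

The step drawn here, read from left to right, is a Curtius rearrangement.

Which bonds are involved? On the left, C1 carries the carbonyl oxygen, the methylene carbon C6 and the azide chain, which runs from N5 through N7 to N2. The isopropoxy group stands on C6. On the right, C6 sits on N5, and N7 and N2 have left as dinitrogen. Two bonds break, C6-C1 and N5-N7, and one forms, C6-N5. C1-N5 rises to a double bond, and N7-N2 rises to a triple bond.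

What would somebody reason from this alone? The forecaster pictured C6 sliding from C1 onto N5 during the stretching of N5-N7 in one transition state. It reasoned that N5-N7 would have to lengthen substantially before C6 could begin bonding to N5. It expected N5-N7 to be stretched past a normal single bond and C6-C1 to be clearly elongated. It judged both bonds to be substantially broken and the products to be far from formed. The forecaster concluded that the transition state would be central.

And the height of the climb? The forecaster reasoned that the ether oxygen on C6 would donate electron density to the migrating carbon. It expected migration to be easier for that reason than for a plain alkyl group. It expected the barrier to be lowered by this help.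

How far does the carbon-carbon bond stretch in the optimised structures? The calculation has C6-C1 measuring 1.53 Å at the reactant end of the path and C6-C1 measuring 1.63 Å at the transition state. The forecast of 1.95 Å for C6-C1 came out 0.32 Å too long.

And the nitrogen-nitrogen bond that breaks? The computed geometries show N5-N7 measuring 1.24 Å at the reactant end of the path and N5-N7 measuring 1.74 Å at the transition state. The forecast of 1.72 Å for N5-N7 came out 0.02 Å too short, which counts as a hit.

Where does the new contact stand? The forming bond shows C6-N5 measuring 2.25 Å, against C6-N5 measuring 1.45 Å at the product end of the path.

How far has each bond come? The bond orders are of Wiberg's kind, in the IAO basis and the charges are IAO charges, at B3LYP-D3(BJ)/def2-SVP. The two breaking bonds carry a bond order of 0.74 for C6-C1 at the transition state and a bond order of 0.54 for N5-N7, and the forming bond carries a bond order of 0.12 for C6-N5. C6-N5 has made 12% of its change in bond order; C6-C1 has made 22% of its change in bond order; N5-N7 has made 62% of its change in bond order. On average the three forming and breaking bonds stand at 32% of their change in bond order. The blind forecast that the transition state would be central does not hold: the transition state is early. At the transition state, N5-N7 is further along than C6-C1, and at the transition state, N5-N7 is further along than C6-N5.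

What happens to the charge on the nitrogen that departs? The calculation has a charge of 0.36 e on N7 at the reactant end of the path and a charge of 0.15 e on N7 at the transition state.

What does the step cost, and what does it release? Unless something else is named, an energy here is an electronic energy at ωB97M-V/def2-TZVP on geometries from B3LYP-D3(BJ)/def2-SVP in the gas phase, and a barrier is counted from the reactant at its lowest located minimum. The overall change is a -57.1 kcal/mol reaction energy in electronic energy between the separate, relaxed molecules of the two sides at ωB97M-V/def2-TZVP//B3LYP-D3(BJ)/def2-SVP in the gas phase. The climb is a barrier in electronic energy above the reactant at its lowest located minimum at ωB97M-V/def2-TZVP//B3LYP-D3(BJ)/def2-SVP in the gas phase that comes to 29.1 kcal/mol. The blind forecast of 26.0 kcal/mol for the barrier in electronic energy above the reactant at its lowest located minimum at ωB97M-V/def2-TZVP//B3LYP-D3(BJ)/def2-SVP in the gas phase came out 3.1 kcal/mol too low.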